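In `N[C:6](=[N:5][C:3](=[O:2])[C:9](=O)O)[NH2:8]>>N[C:6]([N:5]=[C:3]=[O:2])([C:9](=O)O)[NH2:8]`, two amino groups sit on C6, O2 sits on C3 as a carbonyl oxygen, and C9 is the carbon of a carboxylic acid group. What changes in this step is this: a carbon-carbon bond forms, a carbon-carbon bond breaks, a carbon-nitrogen single bond becomes a double bond and a carbon-nitrogen double bond becomes a single bond; the class of this step holds steps that start from one molecule, taken from two public data sets and computed anew, that share one pattern of such changes with it. Of a structure only the changing bonds, and which of them have an atom in common, decide on membership; 10 non-hydrogen atoms is the largest member's size.

How are these groups linked in the reactant? It is one open-chain molecule with no ring as drawn and no formal charge. N5 stands between C6 and C3, double-bonded to C6 and single-bonded to C3. C3 is bonded to C9, and each of these two neighbouring carbons has its own double bond to an oxygen. All three neighbours of C6 are nitrogen atoms, one of them N8.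

Between which atoms do the drawn changes fall? C9-C3 breaks and C9-C6 forms in the same step. C3-N5 rises to a double bond, and C6-N5 drops to a single bond.

Which atoms make up the ring at the saddle point? Four of the six labelled atoms form it there: C3, N5, C6 and C9. O2 and N8 lie outside it.

What is new in the product? This single molecule, an isomer of the reactant, has an isocyanate group made of N5, C3 and O2. C6 now bears four neighbours: both amino groups, the isocyanate nitrogen and the carboxylic acid carbon.

Both barriers count from the minimum at the reactant end of the path, at B3LYP-D3(BJ)/def2-SVP, with geometries and harmonic frequencies of that level, as an ideal gas at 298.15 K and 1 atm; in this class one molecule passes through the saddle point. A free energy of activation holds more than the electronic barrier: the changes in zero-point energy and thermal enthalpy, and the entropy change times minus the temperature. This step has an electronic barrier of 62.9 kcal/mol; in free energy it stands at 61.6 kcal/mol: a correction of -1.3 kcal/mol. -2.2 kcal/mol is the median correction over 139 of the class's steps, and -4.0 kcal/mol to -0.6 kcal/mol holds four in five of them; the step told here lies inside that range. Taking 2.2 kcal/mol off the electronic barrier of each of these steps gave the one in free energy to within 1.8 kcal/mol in at least four cases in five: the margin to keep. On this step the rule predicts 60.7 kcal/mol, the calculation finds 61.6 kcal/mol, 0.9 kcal/mol away, inside the margin.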